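Student: When someone quotes "the barrier" for this ring closure, which number do they mean?

Tutor: Start with the structures. In `[O+:7]([O-:9])=[CH2:8]` the carbon C8 is an unsubstituted methylene end, doubly bonded to O7, which bears a formal positive charge; O7 in turn carries O9, which bears the formal negative charge. In `CCC[CH:1]=[O:4]` the carbonyl carbon C1 carries one hydrogen and a propyl chain and is doubly bonded to O4. The product `CCC[C@H:1]1[O:9][O:7][CH2:8][O:4]1` is a five-membered ring with three oxygen atoms. To reach it, C8-O4 forms and O9-C1 forms, while C8-O7 drops to a single bond and O4-C1 drops to a single bond.

From the structures alone, a forecaster reasoned that the unsubstituted dipole should be very reactive and unhindered. It reasoned that the aldehyde should be a good partner, and that the propyl group would matter only slightly. The forecaster concluded that the climb in electronic energy should be positive but small. For the reaction energy, the forecaster argued that two pi bonds would be traded for two strong sigma bonds to oxygen, and that consuming an energetic dipole should release much energy.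

Now the convention: the level is ωB97M-V/def2-TZVP//B3LYP-D3(BJ)/def2-SVP in the gas phase and the energies are given in electronic energy, unless something else is named; a barrier is counted from the separated molecules. For the saddle point, the calculation finds a barrier of -10.0 kcal/mol in electronic energy above the separated molecules at ωB97M-V/def2-TZVP//B3LYP-D3(BJ)/def2-SVP in the gas phase. The blind forecast of 5.0 kcal/mol for the barrier in electronic energy above the separated molecules at ωB97M-V/def2-TZVP//B3LYP-D3(BJ)/def2-SVP in the gas phase came out 15.0 kcal/mol too high. The whole step comes with a -59.1 kcal/mol reaction energy in electronic energy between the separate, relaxed molecules of the two sides at ωB97M-V/def2-TZVP//B3LYP-D3(BJ)/def2-SVP in the gas phase. Concerning that quantity, the blind forecast of -50.0 kcal/mol for the reaction energy in electronic energy between the separate, relaxed molecules of the two sides at ωB97M-V/def2-TZVP//B3LYP-D3(BJ)/def2-SVP in the gas phase came out 9.1 kcal/mol too high.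

Next, walk through the kinds of energy for the same saddle point. With zero-point energy included one has a barrier of -8.1 kcal/mol in electronic energy with zero-point energy above the separated molecules at ωB97M-V/def2-TZVP//B3LYP-D3(BJ)/def2-SVP in the gas phase. The thermal step leads to a barrier of -8.8 kcal/mol in enthalpy above the separated molecules at ωB97M-V/def2-TZVP//B3LYP-D3(BJ)/def2-SVP in the gas phase. The free energy of activation is the difference in Gibbs energy between the saddle point and the chosen starting point, at a stated temperature and standard state. Here it appears as a barrier of 3.2 kcal/mol in free energy (harmonic, 1 atm) above the separated molecules at ωB97M-V/def2-TZVP//B3LYP-D3(BJ)/def2-SVP in the gas phase. As for the size of that step, going from electronic energy to free energy (harmonic, 1 atm) at B3LYP-D3(BJ)/def2-SVP in the gas phase raises the barrier, counted from the separated molecules, by 13.2 kcal/mol. Treating the low modes differently yields a barrier of 4.0 kcal/mol in free energy (low modes after Grimme, 1 atm) above the separated molecules at ωB97M-V/def2-TZVP//B3LYP-D3(BJ)/def2-SVP in the gas phase. Changing the standard state of the harmonic value leaves a barrier of 1.3 kcal/mol in free energy (harmonic, 1 M) above the separated molecules at ωB97M-V/def2-TZVP//B3LYP-D3(BJ)/def2-SVP in the gas phase, and with both changes one quotes a barrier of 2.1 kcal/mol in free energy (low modes after Grimme, 1 M) above the separated molecules at ωB97M-V/def2-TZVP//B3LYP-D3(BJ)/def2-SVP in the gas phase.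

Finally, keep the geometries and change the level: on the geometries optimised at B3LYP-D3(BJ)/def2-SVP, the saddle point's and those of the minima on both sides, the barrier in electronic energy above the separated molecules in the gas phase comes to -10.9 kcal/mol at B3LYP-D3(BJ)/def2-SVP, -9.1 kcal/mol at M06-2X/def2-TZVP, -8.6 kcal/mol at PBE0-D3(BJ)/def2-TZVP, -9.5 kcal/mol at ωB97X-D/def2-SVP and -10.0 kcal/mol at ωB97M-V/def2-TZVP.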